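A forecaster at the board had the drawn structures, the bonds that change, the level and the medium to go on, and none of the calculated numbers. The reaction as drawn is `O=S(C=C)(=O)NC1CCN(CC1)C(CNc1cc(Cl)[c:2](Cl)[cH:8][c:5]1[O:10][C:6]([CH:7]=[CH2:4])(C)C)=O>>C=CS(=O)(NC1CCN(CC1)C(CNC1[C:5](=[O:10])[C@@H:8]([C:2](=C(Cl)C=1)Cl)[CH2:4][CH:7]=[C:6](C)C)=O)=O`. In kind, the step is the Claisen rearrangement of an allyl aryl ether.

Start with what the drawing gives. On the ring of the reactant, C5 carries O10, and O10 is bonded to C6. C6 carries two methyl groups and joins C7, and C7 is double-bonded to the methylene end C4. C8 is the ring carbon next to C5 that bears hydrogen, and C2, next to C8, bears a chlorine. In the product C4-C8 forms and C6-O10 breaks. O10-C5 becomes double, C7-C6 becomes a double bond, and C4-C7 drops to a single bond. C5-C8 and C8-C2 each drop to a single bond, and C8 ends up as a ring carbon with hydrogen and the new side chain on it.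

The forecaster reasoned that the ring pays a cost in the product, and that this cost should push the barrier up. The forecaster argued that the two methyl groups on C6 should weaken C6-O10. It expected that bond to stretch easily, and it expected this to bring the barrier down. The forecaster thought the amino group and the two chlorines should help slightly. The forecaster judged that C4 should meet little resistance at C8. The forecaster pictured C6-O10 well stretched at the transition state and C4-C8 long.

Now to the calculation. The energies and geometries come from a neural network potential, OrbMol v2. On the energies, the scale is gas-phase electronic energy, from the minimum on the reactant side, if nothing else is said. In the calculation this step carries a 29.6 kcal/mol barrier; the blind forecast of 30.0 kcal/mol for the barrier lies 0.4 kcal/mol over the calculated value. The whole step has a reaction energy that comes to 3.1 kcal/mol between the minima at either end. The barrier rests on a single starting conformer.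

Next, the bonds themselves. GFN2-xTB yielded the Wiberg bond orders. The saddle point shows C4-C8 with a bond order of 0.30 in the transition state and C6-O10 with a bond order of 0.25. On the ring side stand C5-C8 with a bond order of 1.22, C8-C2 with a bond order of 1.25 and O10-C5 with a bond order of 1.45. On the allyl side stand C7-C6 with a bond order of 1.41 and C4-C7 with a bond order of 1.50.

The lengths come last, beginning with the bond that breaks. The reactant has C6-O10 at 1.46 Å at the reactant end of the path. The computed saddle point shows a C6-O10 separation of 2.16 Å in the transition structure. The guess of 2.25 Å for C6-O10 is 0.09 Å longer than the calculated value.

That leaves the new bond. The product has C4-C8 at 1.57 Å at the path's product end. The saddle point has C4-C8 measuring 2.22 Å at the saddle point. The forecast of 2.45 Å for C4-C8 is 0.23 Å longer than the calculated value. The potential approximates ωB97M-V/def2-TZVPD. The energy of the saddle point was lowered by three tenths of a kcal/mol, to agree with DFT on similar steps.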